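As drawn in `[N-:7]=[N+:3]=[O:8].C=CC[CH:5]=[CH2:6]>>C=CC[C@@H:5]1[O:8][N:3]=[N:7][CH2:6]1`, the reacting carbon C5 carries an allyl group and one hydrogen, while its double-bond partner C6 is a methylene end with two hydrogens. The step drawn here, read from left to right, is a 1,3-dipolar cycloaddition of nitrous oxide to an alkene. Nitrous oxide is an unbranched chain of three atoms, with the formal positive charge on the central N3, the formal negative charge on the terminal N7, and O8 at the other end. The alkene partner is a diene, a five-carbon chain in which a methylene group separates two terminal double bonds, and the double bond between C5 and C6 is the one that reacts. Two bonds form: O8-C5 joins the oxygen end to the substituted carbon, and N7-C6 joins the terminal nitrogen to the methylene end. C5-C6 drops to a single bond, as does O8-N3. The product is a neutral five-membered ring: C5 is now a stereocentre bearing O8, the allyl group and one hydrogen, and C6 is a ring methylene bound to N7. The geometries come from B3LYP-D3(BJ)/def2-SVP; the barriers, electronic energies in the gas phase, count from the separated molecules. +5.4 kcal/mol: by so much this step's barrier moves from B3LYP-D3(BJ)/def2-SVP, 22.6 kcal/mol, to ωB97M-V/def2-TZVP, 28.0 kcal/mol. The median move among 284 steps of its class computed alike is +5.4 kcal/mol; between +4.5 kcal/mol and +6.1 kcal/mol fall eight of ten moves: this step lies inside that span. For a next step computed alike expect the barrier at ωB97M-V/def2-TZVP within 0.9 kcal/mol of its barrier at B3LYP-D3(BJ)/def2-SVP plus the class's median: of the steps counted, eight of ten or more bear that out. This step's own barriers, 22.6 kcal/mol at B3LYP-D3(BJ)/def2-SVP and 28.0 kcal/mol at ωB97M-V/def2-TZVP, differ by 5.4 kcal/mol; the sum with the median is 28.0 kcal/mol, 0.0 kcal/mol the distance left: within the allowance. This step belongs to the 284 steps counted.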